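`[RhH2+:4]<-1<-2(<-[CH2:3]=[CH:1]1CS(c1oc(nn1)-c1cc(c(c(c1)OC)OC)OC)(=[O:6])=O)(<-[OH:2]C)<-[P:7](CCC[P:8]2(C)C)(C)C`

Both sides of this step keep the sulfonyl group, the oxadiazole ring and the aryl ring with its methoxy groups. Rh4 also keeps its other hydride, both phosphorus atoms and the methanol oxygen. I write the step down: `[RhH2+:4]<-1<-2(<-[CH2:3]=[CH:1]1CS(c1oc(nn1)-c1cc(c(c(c1)OC)OC)OC)(=[O:6])=O)(<-[OH:2]C)<-[P:7](CCC[P:8]2(C)C)(C)C>>[RhH+:4]<-1(<-[OH:2]C)(<-[P:8](C)(CCC[P:7]1(C)C)C)[C@H:1](CS(=O)(c1nnc(o1)-c1cc(c(c(OC)c1)OC)OC)=[O:6])[CH3:3]`. Energies and structures were obtained with OrbMol v2, a neural network potential. I read the metal first. The ligands on Rh4 at the start include bis(dimethylphosphino)propane and methanol. The propane chain between P7 and P8 closes a ring with Rh4. The alkene C1-C3 sits side-on, and C1 carries the methylene group leading to the sulfonyl sulfur. The system is a singly charged cation, computed without a counterion. In the end drawing C3 is a methyl carbon, and C1 sits on Rh4 by a single bond. What happens here is a hydride shift from a cationic rhodium dihydride to the end carbon of a bound alkene.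

I have questions. Must the alkene turn before H4 can go? Does H2 of the methanol let go of O6 on the way? Do P7 and P8 feel the change? How tall is the climb? I take them in order. At the start the alkene is already lined up with the bond from Rh4 to H4. H2···O6 is 1.8 Å at all three points. In the reactant form Rh4-P7 is 2.37 Å, at the transition state 2.32 Å, in the product form 2.22 Å. Rh4-P8 is 2.27 Å in the reactant form, 2.30 Å at the saddle point and 2.35 Å in the product form.

Now the moving atoms. C3-H4 forms while Rh4-H4 and Rh4-C3 turn into an agostic contact. Rh4-H4 runs from 1.57 Å through 1.62 Å at the saddle to 1.85 Å. Rh4-C3 runs from 2.26 Å in the reactant form to 2.24 Å in the transition state and to 2.33 Å in the product form. At the saddle point the angle Rh4-H4-C3 comes to about 90°; it is 74° in the reactant form and 98° in the product form. In the product form C3-H4 is 1.18 Å. The saddle-point length of C3-H4 is left out, as the method fixes it less well. At the end H4 and C3 are held by Rh4 in an agostic contact that is not drawn. I check the old alkene and its metal contact too. C1-C3 is 1.38 Å in the reactant form, 1.42 Å in the transition structure and 1.50 Å in the product form. Rh4-C1 is 2.15 Å at the saddle point and 2.07 Å in the product form.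

OrbMol v2 aims to copy ωB97M-V/def2-TZVPD; a small network trained at that level on similar steps corrected its electronic energies. Now I read the energies. Barriers start from the starting form, as gas-phase electronic energy. The path crosses a saddle point 2.4 kcal/mol above the start. The path was traced from a single initial conformer. The step ends 3.4 kcal/mol below its start. I write down 5.8 kcal/mol for the reverse step. One barrier of the step, forward or back, is near the error of the method. Zero-point energy is left out of the electronic energies, and a hydrogen moves in this step. I mark the limits of my reading. Forms with the ligands rearranged were not computed. The other steps of the cycle were not calculated.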